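In `O=[S@@:3](c1ccc(F)cc1)[O:7][CH2:4][CH:1]=[CH2:6]>>O=[S@:3](c1ccc(F)cc1)([CH2:6][CH:1]=[CH2:4])=[O:7]`, the sulfur S3 of the reactant carries a doubly bonded oxygen, a para-fluorophenyl group and the singly bonded oxygen O7, and O7 bears an allyl group through its methylene carbon C4. The step drawn here, read from left to right, is a [2,3] rearrangement of an allyl sulfinate to an allyl sulfone. The allyl chain runs from C4 through the methine carbon C1 to the terminal methylene carbon C6, and the reactant has its carbon-carbon double bond between C1 and C6. Reactant and product are isomers. On the way to the product, the new bond C6-S3 forms and C4-O7 breaks. C1-C4 rises to a double bond, C6-C1 drops to a single bond, and O7-S3 rises to a double bond. At the saddle point the reacting atoms S3, O7, C4, C1 and C6 form a ring of five atoms. The product `[CH2:4]=[CH:1][CH2:6][S:3](=O)(=[O:7])c1ccc(F)cc1` has four groups on S3: two doubly bonded oxygens, the para-fluorophenyl group and the allyl group, attached through C6. In this allyl group C4 is the terminal methylene carbon.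

All barriers rest on electronic energies from B3LYP-D3(BJ)/def2-SVP; each barrier stands above the reactant at its lowest located minimum; the structures are the gas-phase ones throughout, and a solvent model is laid on them in single-point calculations. For this step a barrier of 33.4 kcal/mol in a conductor-like polarizable continuum model of acetonitrile stands beside one of 34.1 kcal/mol in the SMD (solvation model based on density) continuum model of acetonitrile; the shift with the change of model is +0.7 kcal/mol. Looking at all 96 counted steps of this class, eight of ten shifts lie from +0.3 kcal/mol to +0.9 kcal/mol, around a median of +0.5 kcal/mol; this step is one of the counted; it lies within that span. When a further step of the class is taken up, its barrier in the conductor-like model of acetonitrile plus 0.5 kcal/mol stands for the one in the SMD model of acetonitrile; the margin on that is 0.4 kcal/mol (so far does the span reach from its median); the margin takes up the spread of the shift: how near a continuum model comes to a real solvent is another matter; at 0.4 kcal/mol the margin is over half of the median's 0.5 kcal/mol: the rule says which way the barrier shifts rather than how far. With this step's own numbers the rule reads 33.4 kcal/mol plus 0.5 kcal/mol, or 33.9 kcal/mol, beside 34.1 kcal/mol computed in the SMD model of acetonitrile, so that 0.2 kcal/mol lies between the two, inside the margin; with nothing added the gap would be 0.7 kcal/mol.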